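What happens to the atoms in this step, and how high is its barrier?

Begin with the groups at the reacting atoms in `[CH:3]#[N+:7][CH2-:1].CC(=O)OC[C:9]#[C:5]C>>CC(=O)OC[C:9]1=[C:5](C)[CH:3]=[N:7][CH2:1]1`: on the alkyne side, C9 carries a methylene group joined through oxygen to an acetyl group, and C5 carries a methyl group. The step drawn here, read from left to right, is a 1,3-dipolar cycloaddition of a nitrile ylide to an alkyne. The nitrile ylide, `[CH:3]#[N+:7][CH2-:1]`, is a chain of three heavy atoms. C3 bears one hydrogen and is triply bonded to N7, which has a formal positive charge; C1, at the other end, is a methylene carbon with a formal negative charge. The alkyne, `C[C:5]#[C:9]COC(C)=O`, has its triple bond between C5 and C9. Two bonds form: C3-C5 joins one end of the chain to the methyl-bearing alkyne carbon, and C1-C9 joins the other end to the carbon with the ester side chain. C5-C9 is a double bond in the drawn product, `CC(=O)OC[C:9]1=[C:5](C)[CH:3]=[N:7][CH2:1]1`, and C3 and N7 are joined there by a double bond, with both formal charges gone. That product has a five-membered ring holding one nitrogen. Barriers are heights above the separated molecules; no structure was relaxed in a solvent model: each such model acts on the gas-phase geometries as they are; one level serves throughout, B3LYP-D3(BJ)/def2-SVP, and the energies are electronic. The barrier of this step is 7.1 kcal/mol in the gas phase, 8.0 kcal/mol in a conductor-like polarizable continuum model of toluene; that makes a shift of +0.9 kcal/mol. Among the steps counted for the class, 305 in all, the median shift of the barrier is +1.0 kcal/mol; eight of ten lie between +0.6 kcal/mol and +1.4 kcal/mol; this step belongs to those counted and lies within that span. As for a further step of this class, the class's rule gives that step's barrier in the conductor-like model of toluene as the one in the gas phase plus 1.0 kcal/mol, plus or minus 0.4 kcal/mol, the span's greatest distance from the median; the margin speaks of the shift alone and leaves open whether the continuum model is right. This step's barrier by the rule is 7.1 kcal/mol plus 1.0 kcal/mol, which is 8.1 kcal/mol, while the conductor-like model of toluene gives 8.0 kcal/mol, and that leaves 0.1 kcal/mol, inside the margin; the barrier in the gas phase, left as it is, lies 0.9 kcal/mol from the value computed in the conductor-like model of toluene.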